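Student: How high is the barrier of this step, and how far does the number differ from one level of theory to another?

Tutor: Let us begin with the drawing: `[CH2:6]=[CH2:7].CC1(C)C[C:8]1([O:9]C)[NH2:5]>>C[O:9][CH2:7][CH3:6].[H]/[N:5]=[C:8]1\CC1(C)C`. C8 sits in a three-membered ring and carries two groups, the methoxy group through O9 and the amino group through N5. Its neighbours in the ring are a methylene carbon and a carbon bearing two methyl groups. H5 is one of the two hydrogens on N5. In the other molecule, C6 and C7 are joined by a double bond and carry only hydrogens.

Now compare the two sides. C6-H5 forms and C7-O9 forms. N5-H5 breaks and C8-O9 breaks. C8-N5 rises to a double bond, and C7-C6 drops to a single bond. At the saddle point these reacting atoms form a ring of six atoms.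

The saddle point and the minima on both sides were optimised at B3LYP-D3(BJ)/def2-SVP, and M06-2X/def2-TZVP and ωB97M-V/def2-TZVP are single points on those geometries. Two questions are open. How high does the saddle point lie above the separated molecules at each level? And what energy separates the two sides of the step at each level?

What follows is electronic energy at B3LYP-D3(BJ)/def2-SVP in the gas phase wherever nothing else is named, with each barrier counted from the separated molecules. We start with the shifts. Set against B3LYP-D3(BJ)/def2-SVP, M06-2X/def2-TZVP//B3LYP-D3(BJ)/def2-SVP raises the barrier, counted from the separated molecules, by 9.9 kcal/mol, both in electronic energy in the gas phase. Next in line, set against B3LYP-D3(BJ)/def2-SVP, ωB97M-V/def2-TZVP//B3LYP-D3(BJ)/def2-SVP raises the barrier, counted from the separated molecules, by 8.7 kcal/mol, both in electronic energy in the gas phase. As for the barriers themselves, with the saddle point and the minima on both sides kept as optimised at B3LYP-D3(BJ)/def2-SVP, the barrier in electronic energy above the separated molecules in the gas phase comes to 58.4 kcal/mol at B3LYP-D3(BJ)/def2-SVP, 68.3 kcal/mol at M06-2X/def2-TZVP and 67.1 kcal/mol at ωB97M-V/def2-TZVP.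

Now to the two sides of the step. The calculation has a reaction energy in electronic energy between the separate, relaxed molecules of the two sides at B3LYP-D3(BJ)/def2-SVP in the gas phase that comes to 7.0 kcal/mol. Beside it stands a reaction energy in electronic energy between the separate, relaxed molecules of the two sides at M06-2X/def2-TZVP//B3LYP-D3(BJ)/def2-SVP in the gas phase that comes to 7.6 kcal/mol. Then comes a reaction energy in electronic energy between the separate, relaxed molecules of the two sides at ωB97M-V/def2-TZVP//B3LYP-D3(BJ)/def2-SVP in the gas phase that comes to 7.7 kcal/mol.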